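Before any number, what do the drawn structures say? The diene `[CH2:9]=[CH:8][C:7](=[CH2:3])C` has a methyl group on C7, one of its two inner carbons; C8 is the other, and the ends C3 and C9 are both methylene groups. Its partner `C/[CH:5]=[CH:4]/C=O` has a double bond C5-C4, with a methyl group on C5 and the aldehyde group on C4. In the product `C[C:7]1=[CH:8][CH2:9][C@H:5](C)[C@@H:4](C=O)[CH2:3]1` the bonds C9-C5 and C3-C4 are new bonds, so a carbocycle closes. C9-C8, C7-C3 and C5-C4 each drop to a single bond, and C8-C7 rises to a double bond. The aldehyde-bearing carbon C4 is thus joined to C3, the diene end next to the methyl-bearing C7. At the saddle point the reacting atoms form a ring of six atoms, the diene is s-cis, and the approach is endo.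

What must be fixed before a barrier means anything? The convention: barriers are counted from the separated molecules; unless something else is named they are given in electronic energy, in the gas phase, at B3LYP-D3(BJ)/def2-SVP. This is also the level at which the saddle point and the minima on both sides were optimised; every other level named below is a single point on those geometries.

How high is the barrier at the geometry's own level? The calculation finds a barrier of 11.7 kcal/mol in electronic energy above the separated molecules at B3LYP-D3(BJ)/def2-SVP in the gas phase, and beside it stands a reaction energy of -41.6 kcal/mol in electronic energy between the separate, relaxed molecules of the two sides at B3LYP-D3(BJ)/def2-SVP in the gas phase.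

What does the dispersion term contribute to that figure? With the term left out, the computed values are a barrier of 22.1 kcal/mol in electronic energy above the separated molecules at B3LYP/def2-SVP//B3LYP-D3(BJ)/def2-SVP in the gas phase and a reaction energy of -32.7 kcal/mol in electronic energy between the separate, relaxed molecules of the two sides at B3LYP/def2-SVP//B3LYP-D3(BJ)/def2-SVP in the gas phase. Stated as a shift, at B3LYP-D3(BJ)/def2-SVP, in electronic energy, the D3(BJ) dispersion term lowers the barrier, counted from the separated molecules, by 10.4 kcal/mol.

What comes of keeping the basis set and the dispersion term while changing the functional? On the same geometries the answer is a barrier of 9.7 kcal/mol in electronic energy above the separated molecules at PBE0-D3(BJ)/def2-SVP//B3LYP-D3(BJ)/def2-SVP in the gas phase; going from B3LYP-D3(BJ)/def2-SVP to PBE0-D3(BJ)/def2-SVP//B3LYP-D3(BJ)/def2-SVP, in electronic energy in the gas phase, lowers the barrier, counted from the separated molecules, by 2.0 kcal/mol.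

And with the triple-zeta basis set under that same functional? Here the result is a barrier of 13.5 kcal/mol in electronic energy above the separated molecules at PBE0-D3(BJ)/def2-TZVP//B3LYP-D3(BJ)/def2-SVP in the gas phase, and going from B3LYP-D3(BJ)/def2-SVP to PBE0-D3(BJ)/def2-TZVP//B3LYP-D3(BJ)/def2-SVP, in electronic energy in the gas phase, raises the barrier, counted from the separated molecules, by 1.8 kcal/mol. The accompanying value for the whole step is a reaction energy of -44.8 kcal/mol in electronic energy between the separate, relaxed molecules of the two sides at PBE0-D3(BJ)/def2-TZVP//B3LYP-D3(BJ)/def2-SVP in the gas phase.

One level remains to be asked about. It has a barrier of 18.1 kcal/mol in electronic energy above the separated molecules at M06-2X/def2-TZVP//B3LYP-D3(BJ)/def2-SVP in the gas phase, with a reaction energy of -40.6 kcal/mol in electronic energy between the separate, relaxed molecules of the two sides at M06-2X/def2-TZVP//B3LYP-D3(BJ)/def2-SVP in the gas phase. Against the geometry's own level, going from B3LYP-D3(BJ)/def2-SVP to M06-2X/def2-TZVP//B3LYP-D3(BJ)/def2-SVP, in electronic energy in the gas phase, raises the barrier, counted from the separated molecules, by 6.4 kcal/mol.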